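`C/[N:5]=[N+:6](\C)[N-:8]C(=O)C(F)(F)F.N#CC[CH:9]=[CH2:7]`

The bonds at stake are N5-C7, N8-C9, N5-N6 and C7-C9, all four in `C/[N:5]=[N+:6](\C)[N-:8]C(=O)C(F)(F)F.N#CC[CH:9]=[CH2:7]>>C[N:5]1[N:6](C)[N:8](C(=O)C(F)(F)F)[C@H:9](CC#N)[CH2:7]1`. The step drawn here, read from left to right, is a 1,3-dipolar cycloaddition of an azimine to an alkene.

The azimine `C/[N:5]=[N+:6](\C)[N-:8]C(=O)C(F)(F)F` is a chain of three nitrogens, N5, N6 and N8. N5 carries a methyl group and is double-bonded to N6. N6 carries the second methyl group and the formal plus charge. N8 carries the formal minus charge and a trifluoroacetyl group, so the atom next to N8 is a carbonyl carbon, and that carbon holds the trifluoromethyl group. The alkene `[CH2:7]=[CH:9]CC#N` has its double bond between C7 and C9. C7 is the methylene end, with two hydrogens on it. C9 has one hydrogen and a cyanomethyl group, so a methylene carbon and then the cyano group stand next to this alkene carbon.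

Counting the reacting atoms, the azimine brings three and the alkene two. Two bonds form: N5-C7 joins the methyl-bearing end of the chain to the methylene end of the alkene, and N8-C9 joins the acylated end of the chain to the carbon with the side chain. N6 stands between the two ends of the chain and takes on no new bond. No bond breaks outright. N5-N6 drops to a single bond, and C7-C9 drops to a single bond. The plus and minus charges of the azimine are gone in the drawn product.

The product `C[N:5]1[CH2:7][C@@H:9](CC#N)[N:8](C(=O)C(F)(F)F)[N:6]1C` is a five-membered ring of three nitrogens and two carbons. Going round it from N5, the atoms run N6, N8, C9, C7 and back to N5. N5 and N6 each keep their methyl group, N8 keeps its trifluoroacetyl group, and C9 keeps its cyanomethyl group. The product is drawn with a defined configuration at C9. The cyano group and the carbonyl group come through the step as they were drawn in the two partners. In the calculation the saddle point of this step has the exo shape.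

How far a bond has come means the share that it has made of its change in Wiberg bond order between the path's two ends; energies are electronic, at B3LYP-D3(BJ)/def2-SVP, in the gas phase, counted from the complex of the two partners. The step has a barrier of 12.8 kcal/mol and a reaction energy of -29.4 kcal/mol. The saddle point in numbers: N5-C7 2.01 Å (bond order 0.46) and N8-C9 2.19 Å (bond order 0.32). There the two forming bonds have come 40% of their way on the mean; in its class, 45 steps computed alike, the median is 39% and eight of ten lie between 35% and 41%: this step lies at the upper edge of that span, within a point of its end. Up to a reaction energy of -26.9 kcal/mol, their median, these steps make up the more downhill half, with saddle points at a median of 38%; the other half at 40%: in this class the bonds have come less far at the saddle points of the more downhill steps; this step is of the more downhill half. Its class beside two others computed alike, in the order of their median reaction energies; each gives that median and the median of how far the bonds have come at the saddle points: a 1,3-dipolar cycloaddition of a nitrile imine to an alkene, 273 steps: -56.0 kcal/mol, 23%; this step's class, 45 steps: -26.9 kcal/mol, 39%; an azide-tetrazole ring closure, 382 steps: +0.9 kcal/mol, 36%. A next step of this step's class has 4 points to allow for around the class's median: eight of ten or more of its steps keep within that; less far the more downhill that next step is. At the more reliable ωB97M-V/def2-TZVP the median reaction energy for the azide-tetrazole ring closure would be about -5 kcal/mol in place of +0.9 kcal/mol, so over half of the steps counted for it are downhill, not uphill.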